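`CC(C)S(=O)(=O)[N:2]=[S@:3](C)[CH2:4][CH3:5]`

The bond H5-N2 has to be made and the bonds H5-C5 and C4-S3 have to be broken in the step `CC(C)S(=O)(=O)[N:2]=[S@:3](C)[CH2:4][CH3:5]>>[CH2:5]=[CH2:4].CC(C)S(=O)(=O)[NH:2][S:3]C`. The step drawn here, read from left to right, is a syn elimination of a sulfilimine over five centres, the nitrogen taking the beta hydrogen, giving an alkene and a sulfenamide. The left side is a single neutral molecule, `[CH3:5][CH2:4][S@@:3](C)=[N:2]S(=O)(=O)C(C)C`, with no formal charges drawn. Its sulfur S3 is a stereocentre as drawn and carries three partners: a methyl group, an ethyl group made up of C4 and C5, and N2, to which it is joined by a double bond. C4 is the methylene carbon on S3, and C5 is the methyl end of the ethyl group, with H5 among its three hydrogens. N2 bears no hydrogen on this side; its other partner is a sulfonyl group, whose sulfur holds two oxygens and an isopropyl group. The right side consists of two molecules. One, `[CH2:5]=[CH2:4]`, is ethene, built from C4 and C5 alone, with two hydrogens on each carbon: C5-C4 rises to a double bond. The other, `C[S:3][NH:2]S(=O)(=O)C(C)C`, is the sulfenamide, in which N2 bears the former H5, S3 and the sulfonyl group, and the nitrogen-sulfur link is drawn single. S3 there has two partners, N2 and the methyl group, and no stereocentre is drawn. Reaction energies are differences between the separate, relaxed molecules of the two sides; one set of geometries, optimised at B3LYP-D3(BJ)/def2-SVP, serves both levels; electronic energies in the gas phase are used throughout. This step's reaction energy is 5.2 kcal/mol at M06-2X/def2-TZVP and 5.4 kcal/mol at ωB97M-V/def2-TZVP: a shift of +0.2 kcal/mol. Among the 39 steps counted for this class, shifts run from +0.5 kcal/mol to +1.5 kcal/mol in eight cases of ten, with a median of +1.1 kcal/mol; this step, one of those counted, lies under that span. With a further step of this class in hand, the reaction energy at ωB97M-V/def2-TZVP is estimated as the one at M06-2X/def2-TZVP plus 1.1 kcal/mol, allowing 0.6 kcal/mol (how far the span above reaches from its median); the margin is on the shift between the two levels alone, not on how accurate either level is. Worked on this step, 5.2 kcal/mol plus 1.1 kcal/mol makes 6.3 kcal/mol, against 5.4 kcal/mol at ωB97M-V/def2-TZVP, 0.9 kcal/mol away, outside the margin.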